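The forecaster thought of a closing ring of atoms on seeing this drawing: `COC[NH2+:4][BH3-:6].CCOC[CH:8]=[O:1]>>COC[NH:4][BH2:6].CCOC[CH2:8][OH:1]`. As drawn, from left to right, this step is a transfer of two hydrogens from an amine borane to a carbonyl group. Partner A is `[BH3-:6][NH2+:4]COC`, which bears H6, N4, B6 and H4, and partner B is `CCOC[CH:8]=[O:1]`, which bears O1 and C8.

Let us read the drawing slowly. N4 and B6 are bonded to each other, with a formal positive charge on N4 and a formal negative charge on B6. H6 is bonded to B6, and H4 is bonded to N4. The methoxymethyl group stands on N4. On the other molecule, C8 and O1 make up the aldehyde carbonyl, and the ethoxymethyl group stands on C8. Two bonds form, H6-C8 and H4-O1, and two bonds break, B6-H6 and H4-N4.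

What would somebody make of this with no computer at hand? The forecaster reasoned that the formal negative charge on boron would give B6-H6 hydride character. It reasoned that the formal positive charge on N4 would make H4 acidic. The forecaster expected C8 to take H6 while O1 took H4. It argued that the two transfers would reinforce one another. The forecaster reasoned that no charged intermediate would need to form. It argued that lost translational and rotational freedom would add to the electronic barrier when the count starts from separated molecules. From that the forecaster arrived at a number for the free-energy barrier. The forecaster expected B6-H6 to be clearly stretched at the transition state. It expected H6-C8 to be still long there. The forecaster expected substantial bonding in both directions at that point. It concluded that the transition state would be central.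

Now we turn to the calculation, and we take the geometry as our starting place. The structure it locates has a single imaginary frequency of 597i cm-1. We begin at boron. For the bond that H6 leaves, the calculation pairs a B6-H6 distance of 1.23 Å at the reactant end of the path with a B6-H6 distance of 1.38 Å at the transition state. The forecast of 1.38 Å for B6-H6 is exactly the calculated value and counts as a hit. Next we walk across to the carbonyl carbon. For the bond that H6 makes there, the optimised structures pair an H6-C8 distance of 1.11 Å at the product end of the path with an H6-C8 distance of 1.37 Å at the transition state. The forecast of 1.45 Å for H6-C8 is 0.08 Å longer than the calculated value and counts as a hit. The other hydrogen deserves its own line on the board, with an H4-N4 distance of 1.03 Å at the reactant end of the path written beside an H4-N4 distance of 1.13 Å at the transition state.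

Lengths are one ruler, and we want a second one for how far each bond has come. Charges are IAO charges and bond orders are Wiberg bond orders in the IAO basis, at B3LYP-D3(BJ)/def2-SVP. Around H6 the saddle point has a bond order of 0.50 for B6-H6 at the transition state and a bond order of 0.44 for H6-C8. Around H4 it has a bond order of 0.62 for H4-N4 and a bond order of 0.26 for H4-O1. The carbonyl and the boron-nitrogen link carry a bond order of 1.38 for C8-O1 and a bond order of 0.90 for B6-N4. Now we scale each changing bond against its whole journey. B6-H6 stands at 49% of its change in bond order, and H6-C8 stands at 47% of its change in bond order. H4-O1 stands at 32% of its change in bond order, and H4-N4 stands at 24% of its change in bond order. On average the four forming and breaking bonds stand at 38% of their change in bond order. The blind forecast that the transition state would be central does not hold: the saddle point is early.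

We can also watch the atoms move along the imaginary mode. H6-C8 makes up 42% of the stretching of the four forming and breaking bonds in the imaginary mode, and H4-O1 makes up 28% of the stretching of the four forming and breaking bonds in the imaginary mode. B6-H6 makes up 17% of the stretching of the four forming and breaking bonds in the imaginary mode, and H4-N4 makes up 13% of the stretching of the four forming and breaking bonds in the imaginary mode.

Then comes the flow of charge between the two molecules. Partner A has given up 0.28 e of charge at the transition state, and partner B has taken up 0.28 e of charge at the transition state. On B6 we write a charge of -0.36 e on B6 at the reactant end of the path and then a charge of -0.16 e on B6 at the transition state. On O1 we write a charge of -0.38 e on O1 at the reactant end of the path and then a charge of -0.55 e on O1 at the transition state.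

Energies are the remaining part of the board, and they need one convention. Here the level is ωB97M-V/def2-TZVP//B3LYP-D3(BJ)/def2-SVP in the gas phase, energies are told in free energy (harmonic, 1 M) and a barrier is measured from the separated molecules, save where something else is named. For the frontier orbitals of the two partners, the gap from the HOMO of partner B to the LUMO of partner A at B3LYP-D3(BJ)/def2-SVP, 7.5 eV, is larger than the gap from the HOMO of partner A to the LUMO of partner B at B3LYP-D3(BJ)/def2-SVP, 6.7 eV. What does it cost to bring the partners into the geometry of the saddle point? For the amine borane we pay 19.2 kcal/mol of electronic energy to distort partner A into its transition-state shape at B3LYP-D3(BJ)/def2-SVP in the gas phase. For the aldehyde the bill is 17.4 kcal/mol of electronic energy to distort partner B into its transition-state shape at B3LYP-D3(BJ)/def2-SVP in the gas phase. Against that bill stands an electronic interaction energy of -43.2 kcal/mol between the two distorted partners at the transition state at B3LYP-D3(BJ)/def2-SVP in the gas phase. For the whole step, from one side of the arrow to the other, the calculation gives a -23.0 kcal/mol reaction energy in free energy (harmonic, 1 M) between the separate, relaxed molecules of the two sides at ωB97M-V/def2-TZVP//B3LYP-D3(BJ)/def2-SVP in the gas phase. That leaves the height of the pass, and here we write down a barrier of 15.0 kcal/mol in free energy (harmonic, 1 M) above the separated molecules at ωB97M-V/def2-TZVP//B3LYP-D3(BJ)/def2-SVP in the gas phase. The blind forecast of 27.0 kcal/mol for the barrier in free energy (harmonic, 1 M) above the separated molecules at ωB97M-V/def2-TZVP//B3LYP-D3(BJ)/def2-SVP in the gas phase lies 12.0 kcal/mol over the calculated value.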